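A: Start from the drawing, `CCOC(=O)[C@@H:1]([CH:8]=[CH2:6])[O:4][C:2](OC)=[CH2:5]`. C1 bears an ethyl ester group, the vinyl group made of C8 and C6, and the oxygen O4. O4 leads on to C2, which carries a methoxy group and the methylene end C5.
B: Which bonds have to change to reach `CCOC(=O)/[CH:1]=[CH:8]/[CH2:6][CH2:5][C:2](OC)=[O:4]`?
A: C5-C6 forms and O4-C1 breaks. C2-O4 rises to a double bond, and so does C1-C8. C5-C2 drops to a single bond, and C8-C6 drops to a single bond as well. The reacting atoms form a ring of six atoms at the transition state, a chair.
B: What would one say about the height of the climb from the structures alone?
A: The forecaster reasoned that the methoxy group on C2 would stabilise the developing carbonyl character as the bond to C1 lengthens. It expected the barrier to come out below that of an unsubstituted parent. The forecaster thought the ester group on C1 would push slightly the other way.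
B: And the energy of the reaction?
A: The forecaster expected a strongly downhill step, since a full ester carbonyl and a new carbon-carbon single bond would replace a weak double bond and a carbon-oxygen single bond. It reasoned that the new double bond next to the ethyl ester would add further stabilisation.
B: Fix the convention.
A: Throughout, the level is ωB97M-V/def2-TZVP//B3LYP-D3(BJ)/def2-SVP in the gas phase and the energies are given in electronic energy, unless something else is named; a barrier is counted from the reactant at its lowest located minimum. For this saddle point the calculation finds a 23.2 kcal/mol barrier in electronic energy above the reactant at its lowest located minimum at ωB97M-V/def2-TZVP//B3LYP-D3(BJ)/def2-SVP in the gas phase.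
B: The blind forecast of 26.0 kcal/mol for the barrier in electronic energy above the reactant at its lowest located minimum at ωB97M-V/def2-TZVP//B3LYP-D3(BJ)/def2-SVP in the gas phase came out 2.8 kcal/mol too high.
A: Between the two sides lies a reaction energy of -40.5 kcal/mol in electronic energy between the separate, relaxed molecules of the two sides at ωB97M-V/def2-TZVP//B3LYP-D3(BJ)/def2-SVP in the gas phase. On that quantity, the blind forecast of -26.0 kcal/mol for the reaction energy in electronic energy between the separate, relaxed molecules of the two sides at ωB97M-V/def2-TZVP//B3LYP-D3(BJ)/def2-SVP in the gas phase came out 14.5 kcal/mol too high.
B: The same saddle point can be quoted at other levels.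
A: Side by side, on the geometries optimised at B3LYP-D3(BJ)/def2-SVP, the saddle point's and those of the minima on both sides, the barrier in electronic energy above the reactant at its lowest located minimum in the gas phase comes to 17.5 kcal/mol at B3LYP-D3(BJ)/def2-SVP, 16.0 kcal/mol at B3LYP-D3(BJ)/def2-TZVP, 23.5 kcal/mol at M06-2X/6-31G(d) and 23.2 kcal/mol at ωB97M-V/def2-TZVP. Against the geometry's own level, going from B3LYP-D3(BJ)/def2-SVP to B3LYP-D3(BJ)/def2-TZVP//B3LYP-D3(BJ)/def2-SVP, in electronic energy in the gas phase, lowers the barrier, counted from the reactant at its lowest located minimum, by 1.5 kcal/mol.
B: And the other functional?
A: There, going from B3LYP-D3(BJ)/def2-SVP to M06-2X/6-31G(d)//B3LYP-D3(BJ)/def2-SVP, in electronic energy in the gas phase, raises the barrier, counted from the reactant at its lowest located minimum, by 6.0 kcal/mol.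
B: What does a medium do?
A: For acetonitrile, going from the gas phase to the SMD (solvation model based on density) continuum model of acetonitrile at B3LYP-D3(BJ)/def2-SVP, in electronic energy, moves the barrier, counted from the reactant at its lowest located minimum, by 0.4 kcal/mol, which counts as about the same. For toluene, going from the gas phase to the SMD (solvation model based on density) continuum model of toluene at B3LYP-D3(BJ)/def2-SVP, in electronic energy, moves the barrier, counted from the reactant at its lowest located minimum, by 0.2 kcal/mol, which counts as about the same.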